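Let us start with what is drawn on the board. The reactant is `[H]/N=C(N)/C(=N\[H])C(C)=CN`, and with labels it reads `[H]/N=[C:5](C(C)=CN)\[C:7](=[N:3]\[H])[NH2:8]`. C7 is an amidine carbon: it carries the amino nitrogen N8, a double bond to the imine nitrogen N3, and a single bond to C5. C5 is itself an imine carbon, doubly bonded to its own nitrogen that bears a hydrogen, and it carries the alkene arm with the methyl group and the terminal amino group. In the product `[H]/N=[C:5](/C(C)=C\N)[NH:3][C-:7]=[NH2+:8]` the carbon C5 has moved over. The bond C5-N3 forms and the bond C5-C7 breaks. C7 is left with only its two nitrogen neighbours and is drawn with a negative formal charge, next to a positive one on N8. At the transition state C5, C7 and N3 make a three-membered ring, and N8 hangs outside it.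

What would one say from the structures alone? The forecaster reasoned that the step turns an ordinary amidine into a carbene, and it reasoned that the product should therefore lie well above the reactant. The forecaster argued that nothing in the reactant would stabilise the three-centre arrangement, so the barrier should be very high. From the high-lying product the forecaster inferred that the transition state should look like the product and come late. It thought that in a shift of this kind the breaking and the forming bond would change together. It also expected a single stage.

Now we walk along the path, and we need our conventions on the board. For the energies, the level is B3LYP-D3(BJ)/def2-SVP in the gas phase and the energies are given in electronic energy, unless something else is named; a barrier is counted from the minimum at the reactant end of the path. For the bonding, charges are IAO charges and bond orders are Wiberg bond orders in the IAO basis.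

We begin at the reactant end of the stretch and look at the distance from C5 to N3 and at the bond that still ties C5 to C7: at 1% of the stretch of the path in which the bonds change the electronic energy at B3LYP-D3(BJ)/def2-SVP in the gas phase is 31.7 kcal/mol above the minimum at the reactant end of the path, with C5-N3 at 2.04 Å (bond order 0.09), C5-C7 at 1.54 Å (0.92).

Where is the top? We find that the transition state lies at 35% of the stretch of the path in which the bonds change. The height of that top comes out as a barrier in electronic energy above the minimum at the reactant end of the path at B3LYP-D3(BJ)/def2-SVP in the gas phase that comes to 63.2 kcal/mol. Right beside it we write the second level, which yields a barrier in electronic energy above the minimum at the reactant end of the path at ωB97M-V/def2-TZVP//B3LYP-D3(BJ)/def2-SVP in the gas phase that comes to 62.6 kcal/mol. On the height, then: the blind forecast of 65.0 kcal/mol for the barrier in electronic energy above the minimum at the reactant end of the path at B3LYP-D3(BJ)/def2-SVP in the gas phase was 1.8 kcal/mol too high, which counts as a hit. Regarding the place of the saddle point, the blind forecast that the transition state would be late does not hold: judged by how far the bond changes have come, the transition state is central.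

What about the two bonds relative to one another? We have two markers for that: C5-N3 is half changed at 31% of the stretch of the path in which the bonds change, and C5-C7 is half changed at 43% of that stretch. At the top itself, at the transition state, C5-N3 is further along than C5-C7. The blind forecast that the two bonds would change together along the path has the numbers leaning against it: they put C5-N3 ahead, though not by enough on every measure for a firm call.

Next we go to the product end and look at the same two contacts again, now with C7 on its own between N3 and N8: at 100% of the stretch of the path in which the bonds change the electronic energy at B3LYP-D3(BJ)/def2-SVP in the gas phase is 35.6 kcal/mol above the minimum at the reactant end of the path, with C5-N3 at 1.45 Å (bond order 0.97), C5-C7 at 2.26 Å (0.04).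

One thing remains, the number of stages of the path, and here the blind forecast that the path would run in one stage holds: the path has a single stage.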